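A: On seeing `C=[N+:3]([CH3:4])/C(O)=[C-:5]/C` next to `C=[N:3]C(O)=[C:5](C)[CH3:4]`, the forecaster thought of a methyl group that would have to cross from one end of a three-atom unit to the other. What can be read off the drawing is plain enough. N3 carries the formal positive charge and the methyl carbon C4. C5 carries the formal negative charge. The carbon with the hydroxyl group lies between them.

B: And the bookkeeping of bonds?

A: C4-N3 breaks and C4-C5 forms. Both formal charges are gone in the product as drawn.

B: How did the forecaster get from there to a barrier?

A: The forecaster pictured C4 partly bonded to N3 and to C5 at once. It reasoned that an alkyl group would have a single sigma orbital to bridge with, so the shift should be intrinsically costly. Against that, the forecaster argued that a charge-separated reactant should be a high-energy starting point, and that the loss of both charges should make the step strongly downhill.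

B: So the cost would be reduced by the pull toward the product?

A: That was the argument. The forecaster concluded that this pull should bring the transition state toward the reactant side. It expected the bond to nitrogen to be stretched only somewhat there, and it expected the new bond to carbon to be still long.

B: Then geometry is the place to begin. Where do the two bonds start and finish?

A: The optimised minima show a C4-N3 distance of 1.48 Å at the reactant end of the path and a C4-C5 distance of 1.50 Å at the product end of the path.

B: And at the saddle point, taking the nitrogen side?

A: There the structure has a C4-N3 distance of 2.00 Å at the transition state. On this length, the forecast of 1.95 Å for C4-N3 is 0.05 Å shorter than the calculated value and counts as a hit.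

B: The carbon side?

A: The same structure has a C4-C5 distance of 2.37 Å. The forecast of 2.25 Å for C4-C5 is 0.12 Å shorter than the calculated value and counts as a hit.

B: Is it a proper saddle point, and which stretch carries the motion?

A: The frequency analysis finds a single imaginary frequency of 590i cm-1. Within that mode, C4-N3 makes up 80% of the stretching of the two forming and breaking bonds in the imaginary mode, and C4-C5 makes up 20% of the stretching of the two forming and breaking bonds in the imaginary mode. As to the course of the path, the path runs in one stage.

B: Lengths alone say little about how much bonding is left. What are the bond orders?

A: A word on definitions: the bond orders are of Wiberg's kind, in the IAO basis and the charges are IAO charges, at B3LYP-D3(BJ)/def2-SVP. The saddle point has C4-N3 with a bond order of 0.44 at the transition state and C4-C5 with a bond order of 0.44.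

B: Put as progress toward the product?

A: C4-N3 has covered 54% of the way to its product bond order at the transition state, while C4-C5 has covered 40% of the way to its product bond order. Over the pair, the two forming and breaking bonds have made 47% of their change in bond order on average.

B: Which brings up the place of the saddle point along the path.

A: The blind forecast that the transition state would be early does not hold: the saddle point is central.

B: Do the charges move much on the three atoms?

A: For the carbanionic carbon the analysis has a charge of -0.37 e on C5 at the reactant end of the path and a charge of -0.22 e on C5 at the transition state. Nitrogen shows a charge of 0.05 e on N3 at the reactant end of the path and a charge of -0.09 e on N3 at the transition state. The migrating carbon shows a charge of -0.30 e on C4 at the reactant end of the path and a charge of -0.27 e on C4 at the transition state.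

B: Now the energies. What is the convention?

A: It is this: unless something else is named, an energy here is an electronic energy at ωB97M-V/def2-TZVP on geometries from B3LYP-D3(BJ)/def2-SVP in the gas phase, and a barrier is counted from the minimum at the reactant end of the path.

B: What does the step release?

A: The two minima are linked by a reaction energy in electronic energy between the minima at the two ends of the path at ωB97M-V/def2-TZVP//B3LYP-D3(BJ)/def2-SVP in the gas phase that comes to -66.9 kcal/mol.

B: And the climb, with the other functionals for comparison?

A: The geometry level itself yields a barrier in electronic energy above the minimum at the reactant end of the path at B3LYP-D3(BJ)/def2-SVP in the gas phase that comes to 43.9 kcal/mol. A second functional yields a barrier in electronic energy above the minimum at the reactant end of the path at M06-2X/def2-TZVP//B3LYP-D3(BJ)/def2-SVP in the gas phase that comes to 48.0 kcal/mol. The reference functional yields a barrier in electronic energy above the minimum at the reactant end of the path at ωB97M-V/def2-TZVP//B3LYP-D3(BJ)/def2-SVP in the gas phase that comes to 46.5 kcal/mol.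

B: How does that stand against the estimate from the structures?

A: For the height of the climb, the blind forecast of 33.0 kcal/mol for the barrier in electronic energy above the minimum at the reactant end of the path at ωB97M-V/def2-TZVP//B3LYP-D3(BJ)/def2-SVP in the gas phase lies 13.5 kcal/mol under the calculated value.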